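A: What happens to the barrier of `CC(=O)[C:5]#[N+:8][O-:4].C[C:7]#[C:9]CO>>CC(=O)[c:5]1[n:8][o:4][c:7](C)[c:9]1CO` when the level of theory is changed?

B: Let us start with the bonds that have to be made. Two bonds form, C5-C9 and O4-C7. Now read the structures atom by atom. C5 carries the acetyl group and is joined to N8, and N8 carries O4. C7 carries the methyl group and C9 the hydroxymethyl group. On the left, C5-N8 and C9-C7 are both drawn as triple bonds. If you write the product with alternating bonds, C5-N8 drops to a double bond and C9-C7 drops to a double bond. The two new bonds close a ring of five atoms in the product: C5, N8, O4, C7 and C9. At the saddle point, too, the reacting atoms form a ring of five atoms.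

The step drawn here, read from left to right, is a 1,3-dipolar cycloaddition of a nitrile oxide to an alkyne.

The saddle point and the minima on both sides were optimised at B3LYP-D3(BJ)/def2-SVP. Each further level is a single point on those same geometries: first M06-2X/6-31G(d), then ωB97X-D/6-311+G(d,p). What does going from the geometry's own level to each of the others do to the barrier? And what barrier then stands at each level?

One convention covers everything that comes next: barriers are counted from the separated molecules; unless something else is named they are given in electronic energy, in the gas phase, at B3LYP-D3(BJ)/def2-SVP. For the first single point, in electronic energy in the gas phase, the change from B3LYP-D3(BJ)/def2-SVP to M06-2X/6-31G(d)//B3LYP-D3(BJ)/def2-SVP raises the barrier, counted from the separated molecules, by 4.5 kcal/mol. For the second single point, in electronic energy in the gas phase, the change from B3LYP-D3(BJ)/def2-SVP to ωB97X-D/6-311+G(d,p)//B3LYP-D3(BJ)/def2-SVP raises the barrier, counted from the separated molecules, by 7.3 kcal/mol.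

With those shifts in mind, we can turn to the barriers themselves. In the calculation, keeping the structures of the saddle point and of the minima on both sides as B3LYP-D3(BJ)/def2-SVP gave them, the barrier in electronic energy above the separated molecules in the gas phase is 3.7 kcal/mol at B3LYP-D3(BJ)/def2-SVP, 8.3 kcal/mol at M06-2X/6-31G(d) and 11.0 kcal/mol at ωB97X-D/6-311+G(d,p).

Now look at the two ends of the step, the separate starting molecules and the finished ring. How does the product side compare with the starting side? The calculation arrives at a reaction energy of -89.3 kcal/mol in electronic energy between the separate, relaxed molecules of the two sides at B3LYP-D3(BJ)/def2-SVP in the gas phase. Next stands a reaction energy of -96.9 kcal/mol in electronic energy between the separate, relaxed molecules of the two sides at M06-2X/6-31G(d)//B3LYP-D3(BJ)/def2-SVP in the gas phase. The remaining value is a reaction energy of -89.5 kcal/mol in electronic energy between the separate, relaxed molecules of the two sides at ωB97X-D/6-311+G(d,p)//B3LYP-D3(BJ)/def2-SVP in the gas phase.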